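Question: for the rearrangement `C[CH:3](C)[CH:5](N)[C:9](N)=[C:4]=O>>C[CH:3](C)[C:4](=O)/[C:9](N)=[CH:5]/N`, what does a reading of the structures alone suggest for the barrier, the two changing bond lengths and the position of the transition state, and what does the calculation give?

The forecaster pictured a shift of the isopropyl carbon from the saturated carbon onto the ketene carbon, with the amino-bearing carbon as the bridge between them. The forecaster reasoned that the four reacting carbons would close a small ring at the transition state, with the migrating carbon bound in part to both its old and its new partner. It reasoned that keeping two partial bonds at once in so small a ring should make the step costly. The forecaster argued that the amino group on the carbon being left would stabilise positive charge building there, and, mistakenly, that the second amino group would spread this charge further; that group sits on the middle carbon of the allyl-type unit, where it cannot take up the charge by resonance. The ketene carbon was thought to be an electrophilic centre that would accept the migrating group readily. The forecaster concluded that these features should make the barrier cheaper than in a bare hydrocarbon. The forecaster assumed that trading a ketene for a conjugated amino-enone would release energy, and it thought that the breaking bond should therefore be stretched only in part while the forming bond would be somewhat the longer of the two. The forecaster judged that the ring would force both partial bonds into one range of lengths, so that the transition state should count as central.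

Now the structures as drawn. In the reactant `C[CH:3](C)[CH:5](N)[C:9](N)=[C:4]=O`, C3 carries two methyl groups and is bonded to C5. C5 bears an amino group and is bonded to C9. C9 bears the second amino group and is doubly bonded to C4, which is the ketene carbon. In the product `C[CH:3](C)[C:4](=O)/[C:9](N)=[CH:5]/N`, C3 stands on C4, which is a ketone carbon. Between the two pictures C3-C5 breaks and C3-C4 forms. C4-C9 drops to a single bond, and C9-C5 rises to a double bond. The reacting atoms C3, C5, C9 and C4 form a ring of four atoms at the transition state.

For the geometry there, the calculation gives lengths of 2.23 Å for C3-C5 and 2.20 Å for C3-C4 at the transition state. On what is meant by the next quantities: bond orders are Wiberg bond orders in the IAO basis and charges are IAO charges, at B3LYP-D3(BJ)/def2-SVP on the data set's geometries. At the saddle point the calculation finds C3-C5 with a bond order of 0.37 at the transition state and C3-C4 with a bond order of 0.34. The two bonds of the bridge appear as C4-C9 with a bond order of 1.49 and C9-C5 with a bond order of 1.08. On how far each changing bond has come: C3-C5 has made 62% of its change in bond order, and C3-C4 has made 36% of its change in bond order. For the pair, the two forming and breaking bonds have made 49% of their change in bond order on average. The charges come out as -0.21 e on C3, 0.33 e on C4 and 0.08 e on C5.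

The question of height comes next, and for it the level is B3LYP-D3/TZVP in the gas phase and the energies are given in electronic energy, unless something else is named; a barrier is counted from the reactant as the data set optimised it on its own. The RGD1 data set gives the energies, at B3LYP-D3/TZVP; ours, on the set's geometries, are the bond orders and charges, at B3LYP-D3(BJ)/def2-SVP; the set assigned the saddle point to this reaction with a trained classifier, and it reports no path followed from it at a DFT level. The data set lists this step in the opposite direction: the side told here as the reactant is the one that it lists as the product, and the barrier told here is counted from the data set's own energies of the saddle point and of that side. The calculation gives a 50.1 kcal/mol barrier in electronic energy at B3LYP-D3/TZVP in the gas phase (above the reactant as the data set optimised it on its own). For the balance of the two sides it gives a reaction energy in electronic energy at B3LYP-D3/TZVP in the gas phase (between the molecules of the two sides, each as the data set optimised it on its own) that comes to -26.1 kcal/mol. The way back has a reverse barrier of 76.2 kcal/mol in electronic energy at B3LYP-D3/TZVP in the gas phase (above the product as the data set optimised it on its own).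

The verdicts follow item by item. On the breaking bond: the blind forecast of 2.05 Å for C3-C5 at the transition state was 0.18 Å too short. On the forming bond: the forecast of 2.15 Å for C3-C4 was 0.05 Å too short, which counts as a hit. On the position of the saddle point: the blind forecast that the transition state would be central holds: the saddle point is central. On the barrier: the blind forecast of 38.0 kcal/mol for the barrier in electronic energy at B3LYP-D3/TZVP in the gas phase (above the reactant as the data set optimised it on its own) was 12.1 kcal/mol too low.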